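The formyl member, `C[Si](C)(C)N1CC[C@H](C=O)C1=O`, and the hydrogen member, `C[Si](C)(C)N1CCCC1=O`, each have a five-membered lactam ring with a trimethylsilyl group on the ring nitrogen. The carbonyl carbon of the ring stands directly beside that nitrogen.

What happens to these groups? The reaction as drawn for the formyl member is `C[Si:2](C)(C)[N:6]1CC[C@H](C=O)[C:1]1=[O:9]>>C[Si:2](C)(C)[O:9][C:1]1=[N:6]CC[C@@H]1C=O`, and for the hydrogen member it is `C[Si:2](C)(C)[N:6]1CCC[C:1]1=[O:9]>>C[Si:2](C)(C)[O:9][C:1]1=[N:6]CCC1`. Silicon moves from nitrogen to oxygen: Si2-O9 forms and Si2-N6 breaks. As drawn, N6-C1 rises to a double bond and C1-O9 drops to a single bond.

Where does the one change sit? It stands on the ring carbon next to C1, which carries a formyl group in one member and a hydrogen in its place in the other. That carbon gains and loses no bond in the step as drawn. C1, its neighbour, is bonded to both N6 and O9.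

What should such a group do to the barrier? The forecaster reasoned that the formyl group would act only indirectly. The forecaster mistakenly assumed weak coordination of the aldehyde oxygen to silicon in the reactant, where the ring in fact holds the two too far apart, and expected this supposed coordination to raise the barrier a little. In the transition state, the inductive pull of the aldehyde should stabilise the amidate-like fragment and lower the barrier a little. The forecaster judged that this second effect would outweigh the first. The forecaster expected the formyl member to have the lower barrier, and it guessed how wide the gap would be.

What follows is electronic energy at ωB97M-V/def2-TZVP on geometries from B3LYP-D3(BJ)/def2-SVP in the gas phase wherever nothing else is named, with each barrier counted from the reactant at its lowest located minimum. The blind forecast that the formyl member would have the lower barrier does not hold: the barrier in electronic energy above the reactant at its lowest located minimum at ωB97M-V/def2-TZVP//B3LYP-D3(BJ)/def2-SVP in the gas phase for the hydrogen member, 24.2 kcal/mol, is lower than that for the formyl member, 26.0 kcal/mol.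

How wide is the gap between the two members? The barrier in electronic energy above the reactant at its lowest located minimum at ωB97M-V/def2-TZVP//B3LYP-D3(BJ)/def2-SVP in the gas phase of the formyl member lies 1.8 kcal/mol above that of the hydrogen member. The blind forecast of 1.2 kcal/mol for the gap by which the formyl member would lie below the other, both barriers taken in electronic energy above the reactant at its lowest located minimum at ωB97M-V/def2-TZVP//B3LYP-D3(BJ)/def2-SVP in the gas phase, came out 3.0 kcal/mol too large.

What do the two transition states look like? The charges are IAO charges and the bond orders are of Wiberg's kind, in the IAO basis, at B3LYP-D3(BJ)/def2-SVP. The questions here concern Si2-O9, then Si2-N6, and then the charges on the atoms that carry them. The two members are about the same in the share of its change in bond order that Si2-O9 has made, the share of its change in bond order that Si2-N6 has made, the charge on Si2, the charge on N6 and the charge on O9, all at the transition state.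

Where on the path does each saddle point stand? The transition state is central in both members.

Where does the step end? The reaction energy in electronic energy between the reactant and the product, each at its lowest located minimum at ωB97M-V/def2-TZVP//B3LYP-D3(BJ)/def2-SVP in the gas phase for the hydrogen member, 4.3 kcal/mol, and that for the formyl member, 5.2 kcal/mol, are about the same.

And at the level of the geometries? The barrier in electronic energy above the reactant at its lowest located minimum at B3LYP-D3(BJ)/def2-SVP in the gas phase for the formyl member, 29.2 kcal/mol, is higher than that for the hydrogen member, 27.6 kcal/mol.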